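In `CO[c:6]1o[cH:3][cH:7][cH:8]1.c1ccc([N:2]=[O:1])cc1>>CO[C@:6]12O[C@H:3]([CH:7]=[CH:8]1)[N:2](c1ccccc1)[O:1]2`, two bonds have to be made, C3-N2 and C6-O1, and the drawing shows nothing cut off from either partner. C3 and C6 are the two carbons flanking the ring oxygen of `CO[c:6]1[cH:8][cH:7][cH:3]o1`, and C6 carries the methoxy group. In `[O:1]=[N:2]c1ccccc1`, N2 bears the phenyl group and is doubly bonded to O1. The drawn bonds around these atoms change as well: N2-O1 drops to a single bond, C3-C7 and C8-C6 each drop to a single bond, and C7-C8 rises to a double bond. The step drawn here, read from left to right, is a hetero-Diels-Alder reaction of a diene with a heterodienophile. At the saddle point the reacting atoms form a ring of six atoms, and the transition state is exo.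

How high does that saddle point stand? And which number is meant by the barrier, when one and the same structure can be quoted in several kinds of energy and at several levels of theory? What follows is electronic energy at ωB97M-V/def2-TZVP on geometries from B3LYP-D3(BJ)/def2-SVP in the gas phase, with each barrier counted from the separated molecules, wherever nothing else is named. The calculation places the saddle point at a barrier of 14.3 kcal/mol in electronic energy above the separated molecules at ωB97M-V/def2-TZVP//B3LYP-D3(BJ)/def2-SVP in the gas phase.

What happens when the bare electronic energy gives way to the other kinds of energy? Next comes a barrier of 15.4 kcal/mol in electronic energy with zero-point energy above the separated molecules at ωB97M-V/def2-TZVP//B3LYP-D3(BJ)/def2-SVP in the gas phase. For enthalpy, the same structure carries a barrier of 14.9 kcal/mol in enthalpy above the separated molecules at ωB97M-V/def2-TZVP//B3LYP-D3(BJ)/def2-SVP in the gas phase. The free energy of activation is the difference in Gibbs free energy between the transition state and the reactants in their chosen standard state, the quantity that enters the rate constant of transition-state theory. For this saddle point, the computed value is a barrier of 28.8 kcal/mol in free energy (harmonic, 1 atm) above the separated molecules at ωB97M-V/def2-TZVP//B3LYP-D3(BJ)/def2-SVP in the gas phase. The treatment of the low modes is another choice, and it brings a barrier of 29.5 kcal/mol in free energy (low modes after Grimme, 1 atm) above the separated molecules at ωB97M-V/def2-TZVP//B3LYP-D3(BJ)/def2-SVP in the gas phase. A change of standard state leads to a barrier of 26.9 kcal/mol in free energy (harmonic, 1 M) above the separated molecules at ωB97M-V/def2-TZVP//B3LYP-D3(BJ)/def2-SVP in the gas phase. Both choices made at once lead to a barrier of 27.6 kcal/mol in free energy (low modes after Grimme, 1 M) above the separated molecules at ωB97M-V/def2-TZVP//B3LYP-D3(BJ)/def2-SVP in the gas phase. The optimisation level has its own shifts as well, and at B3LYP-D3(BJ)/def2-SVP in the gas phase, free energy (low modes after Grimme, 1 M) in place of electronic energy raises the barrier, counted from the separated molecules, by 13.3 kcal/mol.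

What do other levels give on the same geometries? The barrier in electronic energy above the separated molecules in the gas phase, always with the saddle point and the minima on both sides as optimised at B3LYP-D3(BJ)/def2-SVP, comes to 9.4 kcal/mol at B3LYP-D3(BJ)/def2-SVP, 16.4 kcal/mol at B3LYP/6-31G(d), 13.7 kcal/mol at M06-2X/6-311+G(d,p), 12.0 kcal/mol at M06-2X/6-31G(d) and 14.3 kcal/mol at ωB97M-V/def2-TZVP. With B3LYP-D3(BJ)/def2-SVP as the reference, B3LYP/6-31G(d)//B3LYP-D3(BJ)/def2-SVP gives a barrier, counted from the separated molecules, that is 7.0 kcal/mol higher, in electronic energy in the gas phase. In the same comparison, with B3LYP-D3(BJ)/def2-SVP as the reference, M06-2X/6-31G(d)//B3LYP-D3(BJ)/def2-SVP gives a barrier, counted from the separated molecules, that is 2.6 kcal/mol higher, in electronic energy in the gas phase. The remaining comparison is this one: with B3LYP-D3(BJ)/def2-SVP as the reference, M06-2X/6-311+G(d,p)//B3LYP-D3(BJ)/def2-SVP gives a barrier, counted from the separated molecules, that is 4.3 kcal/mol higher, in electronic energy in the gas phase.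

Where does the step lead? The step has a reaction energy that comes to -2.2 kcal/mol in electronic energy between the minima at the two ends of the path at B3LYP-D3(BJ)/def2-SVP in the gas phase. The step also has a reaction energy that comes to -10.0 kcal/mol in electronic energy between the minima at the two ends of the path at ωB97M-V/def2-TZVP//B3LYP-D3(BJ)/def2-SVP in the gas phase.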